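`CC(=O)[N-:4]/[N+:9](C)=[N:8]/C.COC(=O)O[CH:1]=[CH2:6]`

The bonds to be made are N8-C1 and N4-C6, and the reaction as drawn is `CC(=O)[N-:4]/[N+:9](C)=[N:8]/C.COC(=O)O[CH:1]=[CH2:6]>>COC(=O)O[C@H:1]1[N:8](C)[N:9](C)[N:4](C(C)=O)[CH2:6]1`.

As drawn, from left to right, this step is a 1,3-dipolar cycloaddition of an azimine to an alkene.

What does the first partner bring? The azimine `C/[N:8]=[N+:9](\C)[N-:4]C(C)=O` is an open chain of three nitrogens, N4, N9 and N8. N9 stands in the middle, carries a methyl group and the formal positive charge, and is double-bonded to N8. N8 carries a second methyl group. N4 carries the formal negative charge and an acetyl group.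

And the second? The alkene `[CH2:6]=[CH:1]OC(=O)OC` is methyl vinyl carbonate, with its double bond between C1 and C6. C1 carries one hydrogen and an oxygen of the carbonate group, whose other single-bonded oxygen bears a methyl group. C6 is a methylene end with two hydrogens.

Which atoms meet which? N8, the chain end with the methyl group, bonds to C1, the carbon with the carbonate oxygen. N4, the chain end with the acetyl group, bonds to C6, the methylene end.

What becomes of the bonds already there? Nothing breaks outright. N8-N9 drops to a single bond, and C1-C6 drops to a single bond.

What is new in the product `COC(=O)O[C@@H:1]1[CH2:6][N:4](C(C)=O)[N:9](C)[N:8]1C`? A saturated five-membered ring of C1, N8, N9, N4 and C6, three nitrogens in a row closed by two carbons. The ring carries no formal charge, and C1 is a stereocentre as drawn.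

On geometries from B3LYP-D3(BJ)/def2-SVP throughout: electronic energies in the gas phase, with barriers from the separated molecules. This step's numbers are for its endo transition state.

Between B3LYP-D3(BJ)/def2-SVP and B3LYP-D3(BJ)/def2-TZVP this step's barrier moves by +7.7 kcal/mol: from 7.0 kcal/mol to 14.7 kcal/mol.

The 154 steps of its class computed alike show +6.4 kcal/mol in the median for that change, eight of ten between +4.5 kcal/mol and +7.8 kcal/mol: this step lies inside that span.

Add the class's median to a barrier at B3LYP-D3(BJ)/def2-SVP: in eight of ten or more of these steps the sum lay within 1.9 kcal/mol of the barrier at B3LYP-D3(BJ)/def2-TZVP; on a next step of the class allow for as much.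

For this step too the sum came within the allowance: 13.4 kcal/mol, 1.3 kcal/mol from its barrier at B3LYP-D3(BJ)/def2-TZVP.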